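`N#Cc1ccc([N:9]=[N+:5]=[N-:8])cc1.C/[CH:1]=[CH:6]\OC(F)(F)F`

How high is the barrier of this step at each level of theory when the structures stay those of one optimisation?

At the saddle point the bonds change in a ring of five reacting atoms, N9, N5, N8, C6 and C1, in the step `N#Cc1ccc([N:9]=[N+:5]=[N-:8])cc1.C/[CH:1]=[CH:6]\OC(F)(F)F>>C[C@@H:1]1[N:9](c2ccc(C#N)cc2)[N:5]=[N:8][C@@H:6]1OC(F)(F)F`. The step drawn here, read from left to right, is a 1,3-dipolar cycloaddition of an azide to an alkene.

The drawn structures show the atoms involved. N9 carries the benzene ring with the cyano group, and it bonds to C1, the alkene carbon bearing the methyl group. N8, the terminal nitrogen of the azide, bonds to C6, the alkene carbon bearing the trifluoromethoxy group. N9-C1 and N8-C6 are the two new bonds, C1-C6 drops to a single bond and N9-N5 drops to a single bond.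

The saddle point and the minima on both sides were optimised at B3LYP-D3(BJ)/def2-SVP, and every other level is a single point on those structures. How high is the saddle point at the level of the geometry? What does each further level give for the barrier and the reaction energy, and how large is each shift?

Unless something else is named, an energy here is an electronic energy at B3LYP-D3(BJ)/def2-SVP in the gas phase and a barrier is counted from the separated molecules. For the azide and the alkene, the calculation gives a 15.6 kcal/mol barrier in electronic energy above the separated molecules at B3LYP-D3(BJ)/def2-SVP in the gas phase. The reaction carries a reaction energy that comes to -26.6 kcal/mol in electronic energy between the separate, relaxed molecules of the two sides at B3LYP-D3(BJ)/def2-SVP in the gas phase.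

Two levels that share the name of the geometry's method come next, each with its own basis set. The step has a 21.4 kcal/mol barrier in electronic energy above the separated molecules at B3LYP/6-31G(d)//B3LYP-D3(BJ)/def2-SVP in the gas phase. Its reaction side comes with a reaction energy that comes to -21.0 kcal/mol in electronic energy between the separate, relaxed molecules of the two sides at B3LYP/6-31G(d)//B3LYP-D3(BJ)/def2-SVP in the gas phase. As a shift, going from B3LYP-D3(BJ)/def2-SVP to B3LYP/6-31G(d)//B3LYP-D3(BJ)/def2-SVP, in electronic energy in the gas phase, raises the barrier, counted from the separated molecules, by 5.8 kcal/mol.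

With the second basis set, the calculation arrives at a 19.5 kcal/mol barrier in electronic energy above the separated molecules at B3LYP-D3(BJ)/def2-TZVP//B3LYP-D3(BJ)/def2-SVP in the gas phase. The reaction then carries a reaction energy that comes to -19.8 kcal/mol in electronic energy between the separate, relaxed molecules of the two sides at B3LYP-D3(BJ)/def2-TZVP//B3LYP-D3(BJ)/def2-SVP in the gas phase. For this pair of levels, going from B3LYP-D3(BJ)/def2-SVP to B3LYP-D3(BJ)/def2-TZVP//B3LYP-D3(BJ)/def2-SVP, in electronic energy in the gas phase, raises the barrier, counted from the separated molecules, by 3.9 kcal/mol.

Two levels with other functionals remain. The first of them assigns the step a 24.7 kcal/mol barrier in electronic energy above the separated molecules at M06-2X/def2-TZVP//B3LYP-D3(BJ)/def2-SVP in the gas phase. The reaction stands at a reaction energy that comes to -25.9 kcal/mol in electronic energy between the separate, relaxed molecules of the two sides at M06-2X/def2-TZVP//B3LYP-D3(BJ)/def2-SVP in the gas phase. Here, going from B3LYP-D3(BJ)/def2-SVP to M06-2X/def2-TZVP//B3LYP-D3(BJ)/def2-SVP, in electronic energy in the gas phase, raises the barrier, counted from the separated molecules, by 9.1 kcal/mol.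

The final level assigns the step a 22.0 kcal/mol barrier in electronic energy above the separated molecules at ωB97M-V/def2-TZVP//B3LYP-D3(BJ)/def2-SVP in the gas phase. Its reaction figure is a reaction energy that comes to -29.6 kcal/mol in electronic energy between the separate, relaxed molecules of the two sides at ωB97M-V/def2-TZVP//B3LYP-D3(BJ)/def2-SVP in the gas phase. Finally, going from B3LYP-D3(BJ)/def2-SVP to ωB97M-V/def2-TZVP//B3LYP-D3(BJ)/def2-SVP, in electronic energy in the gas phase, raises the barrier, counted from the separated molecules, by 6.4 kcal/mol.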